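Trust only what the drawing shows, so read it first: `[H]/N=[CH:3]\C.[H]/[N:2]=[C:1](C)\[N:9]=[N:4]\[H]>>[H]/N=[C:3](\C)[C:1]1(C)[NH:2][N:9]1[NH2:4]`. In one reactant, C3 carries a methyl group, the imine nitrogen and the hydrogen H3. In the other, C1 carries a methyl group, the imine nitrogen N2 and the azo nitrogen N9, and the terminal azo nitrogen N4 bears one hydrogen. Which bonds must change? C1-C3, N4-H3 and N9-N2 form, and C3-H3 breaks. N9-N4 drops to a single bond, and C1-N2 drops to a single bond. The product as drawn holds a three-membered ring, and N9-N2 closes it.

From the structures alone, one would expect H3 to pass from C3 to N4 during the formation of C1-C3. The forecaster reasoned that N9-N2 could close only once C1 had turned tetrahedral. It concluded that N9-N2 would trail the hydrogen transfer and the carbon-carbon bond. A path in two stages through one saddle was expected, with the ring closure as the second stage. The forecaster judged that N4-H3 would change before N9-N2. The forecaster reasoned that the transition state would be central because the hydrogen transfer and the carbon-carbon bond would be partly complete there with the ring still open. The forecaster argued that breaking the strong C3-H3 bond and closing the ring would push the barrier up.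

All of that needs checking. Unless something else is named, an energy here is an electronic energy at B3LYP-D3(BJ)/def2-SVP in the gas phase, and a barrier is counted from the complex of the two partners. Throughout, bond orders are Wiberg bond orders in the IAO basis and charges are IAO charges.

What do the four distances around C1, C3, H3 and N9 measure near the start of the stretch? 1% into the stretch of the path in which the bonds change, the electronic energy at B3LYP-D3(BJ)/def2-SVP in the gas phase stands at 14.3 kcal/mol above the complex of the two partners; C1-C3 is 2.56 Å long (bond order 0.03), N4-H3 is 1.79 Å long (0.07), N9-N2 is 2.38 Å long (0.12), C3-H3 is 1.09 Å long (0.85).

Where does the saddle lie? The transition state lies at 39% of the stretch of the path in which the bonds change. The blind forecast that the transition state would be central holds: judged by how far the bond changes have come at the transition state, 53% on average (under 40% early, over 60% late), the transition state is central; the per cent of the stretch says where it lies on the way, which is another measure.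

Does H3 leave C3 and reach N4 in two separate moves? Along the path C3-H3 and N4-H3 change together.

And what of N9-N2, the bond that closes the ring? N9-N2 reaches half of its change at 60% of the stretch of the path in which the bonds change. The blind forecast that N4-H3 would change before N9-N2 along the path holds: along the path N4-H3 changes before N9-N2.

Does C1-C3 also stay in front of N9-N2? Along the path N9-N2 lags behind C1-C3.

What of the shape of the path? The blind forecast that the path would run in two stages holds: the path runs in two stages through a single transition state, with no minimum between them.

How high is the saddle? The calculation gives a 70.9 kcal/mol barrier in electronic energy above the complex of the two partners at ωB97M-V/def2-TZVP//B3LYP-D3(BJ)/def2-SVP in the gas phase. For the path itself the figure is a 63.1 kcal/mol barrier in electronic energy above the complex of the two partners at B3LYP-D3(BJ)/def2-SVP in the gas phase. The blind forecast of 50.0 kcal/mol for the barrier in electronic energy above the complex of the two partners at B3LYP-D3(BJ)/def2-SVP in the gas phase was 13.1 kcal/mol too low.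

How do C1-C3 and N9-N2 stand past the saddle? 74% into the stretch of the path in which the bonds change, the electronic energy at B3LYP-D3(BJ)/def2-SVP in the gas phase stands at 33.4 kcal/mol above the complex of the two partners; C1-C3 is 1.59 Å long (bond order 0.90), N4-H3 is 1.02 Å long (0.87), N9-N2 is 2.06 Å long (0.59), C3-H3 is 2.24 Å long (0.01). At 74% of that stretch the path is not yet at its end: the energy there lies 18.0 kcal/mol above the minimum at the product end of the path. Last comes a reaction energy in electronic energy between the minima at the two ends of the path at B3LYP-D3(BJ)/def2-SVP in the gas phase that comes to 15.4 kcal/mol.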